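The forecaster looked at `CC(C)(CC#N)[C:3]#[CH:8].C[BH:9]C>>CC(C)(CC#N)[C:3](=[CH2:8])[B:9](C)C` and thought that the empty orbital on boron would engage the triple bond, and that the hydrogen would pass to the other alkyne carbon in the same motion.

The step drawn here, read from left to right, is a hydroboration of an alkyne by a free monomeric borane, boron and hydrogen adding to one side over four centres.

Partner A is `[CH:8]#[C:3]C(C)(C)CC#N`, which bears C3 and C8, and partner B is `C[BH:9]C`, which bears H9 and B9. C3 is the internal alkyne carbon and carries a carbon with two methyl groups and a cyanomethyl arm, while C8 is the terminal carbon. B9 bears two methyl groups and H9. Neither molecule carries a formal charge. As drawn, C3-B9 and C8-H9 form and B9-H9 breaks.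

How high should this climb be? The forecaster reasoned that boron on C3 and hydrogen on C8 was the disfavoured direction. It argued that the two methyl groups on boron would pay a price in approaching C3 beside its heavily substituted neighbour. It judged that the electronic preference of the alkyne would also work against this direction. The cyano group was thought to be too remote to change the picture. It expected a raised barrier, and it reasoned that the open site on the monomeric borane should keep the climb within bounds.

What shape should the transition state have? The forecaster pictured a structure with C3-B9 in the lead and the hydrogen transfer trailing. It reasoned that the groups around C3 should keep boron slightly farther off than usual. It expected B9-H9 to be stretched only slightly and the triple bond to stay close to its starting shape. It concluded that the transition state would lie early on the path.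

How high is the climb in the calculation? Barriers are counted from the separated molecules; unless something else is named they are given in free energy (harmonic, 1 M), in the gas phase, at ωB97M-V/def2-TZVP//B3LYP-D3(BJ)/def2-SVP. The bare electronic profile has a barrier of 2.5 kcal/mol in electronic energy above the separated molecules at B3LYP-D3(BJ)/def2-SVP in the gas phase. On the geometries optimised at B3LYP-D3(BJ)/def2-SVP, the saddle point's and those of the minima on both sides, the barrier in free energy (harmonic, 1 M) above the separated molecules in the gas phase comes to 15.5 kcal/mol at B3LYP-D3(BJ)/def2-SVP, 23.2 kcal/mol at B3LYP/6-31G(d), 14.9 kcal/mol at B3LYP-D3(BJ)/6-31G(d), 16.4 kcal/mol at M06-2X/6-311+G(d,p) and 16.3 kcal/mol at ωB97M-V/def2-TZVP. The blind forecast of 17.5 kcal/mol for the barrier in free energy (harmonic, 1 M) above the separated molecules at ωB97M-V/def2-TZVP//B3LYP-D3(BJ)/def2-SVP in the gas phase came out 1.2 kcal/mol too high, which counts as a hit.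

What lies on the far side of the climb? The step as a whole carries a -31.3 kcal/mol reaction energy in free energy (harmonic, 1 M) between the separate, relaxed molecules of the two sides at ωB97M-V/def2-TZVP//B3LYP-D3(BJ)/def2-SVP in the gas phase.

What does a continuum medium do to the barrier? Going from the gas phase to the SMD (solvation model based on density) continuum model of acetonitrile at B3LYP-D3(BJ)/def2-SVP, in electronic energy, moves the barrier, counted from the separated molecules, by 0.9 kcal/mol, which counts as about the same. Going from the gas phase to the SMD (solvation model based on density) continuum model of toluene at B3LYP-D3(BJ)/def2-SVP, in electronic energy, moves the barrier, counted from the separated molecules, by 0.2 kcal/mol, which counts as about the same.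

What kind of point is the top of the climb? The structure there has a single imaginary frequency of 257i cm-1. And what motion does that frequency describe? C3-B9 makes up 53% of the stretching of the three forming and breaking bonds in the imaginary mode, and C8-H9 makes up 47% of the stretching of the three forming and breaking bonds in the imaginary mode. B9-H9 makes up 0% of the stretching of the three forming and breaking bonds in the imaginary mode.

Where do the atoms stand at that saddle point? The optimised structure has C3-B9 at 1.97 Å at the transition state. The forecast of 1.98 Å for C3-B9 came out 0.01 Å too long, which counts as a hit. The structure then has C8-H9 at 2.03 Å. The forecast of 1.72 Å for C8-H9 came out 0.31 Å too short. The bond that breaks has B9-H9 at 1.22 Å at the reactant end of the path and B9-H9 at 1.23 Å at the transition state. The finished bonds stand with C3-B9 at 1.58 Å at the product end of the path and C8-H9 at 1.09 Å.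

What does it cost the partners to take this shape? The electronic distortion energy of partner B at B3LYP-D3(BJ)/def2-SVP in the gas phase, 14.6 kcal/mol, is larger than that of partner A, 6.3 kcal/mol. Set against this stands an electronic interaction energy of -18.3 kcal/mol between the two distorted partners at the transition state at B3LYP-D3(BJ)/def2-SVP in the gas phase.

Bond orders are Wiberg bond orders in the IAO basis and charges are IAO charges, at B3LYP-D3(BJ)/def2-SVP. Which way does charge move between the partners? The frontier levels of the alkyne side are the HOMO of partner A at -7.7 eV at B3LYP-D3(BJ)/def2-SVP and the LUMO of partner A at 0.5 eV at B3LYP-D3(BJ)/def2-SVP. The borane side has the HOMO of partner B at -8.4 eV at B3LYP-D3(BJ)/def2-SVP and the LUMO of partner B at -0.8 eV at B3LYP-D3(BJ)/def2-SVP. The gap from the HOMO of partner B to the LUMO of partner A at B3LYP-D3(BJ)/def2-SVP, 8.8 eV, is larger than the gap from the HOMO of partner A to the LUMO of partner B at B3LYP-D3(BJ)/def2-SVP, 6.9 eV. Partner A has given up 0.25 e of charge at the transition state, and partner B has taken up 0.25 e of charge at the transition state.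

How far have the bonds come at the saddle point? The structure carries a C3-B9 bond order of 0.39 at the transition state, a C8-H9 bond order of 0.06 and a B9-H9 bond order of 0.85. The link between the alkyne carbons shows a C3-C8 bond order of 2.45. C3-B9 has covered 37% of the way to its product bond order, and C8-H9 has covered 6% of the way to its product bond order. B9-H9 has covered 12% of the way to its product bond order. The three forming and breaking bonds have made 18% of their change in bond order on average, with a synchronicity of 0.48 at the transition state. Along the path C3-B9 changes before C8-H9, and along the path the bonds change in one stage. The blind forecast that the transition state would be early holds: this is an early transition state.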